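`[H]/[N:4]=[C:7](\N)[CH2:1][CH:2](C)[CH2:5]O`

A: Start with the ring of six atoms at the saddle point: N4, C7, C1, C2, C5 and H5. Every bond that changes lies in it. The reactant is `[H]/[N:4]=[C:7](\N)[CH2:1][CH:2](C)[CH2:5]O`.

B: Walk me round it.

A: N4 is the imine nitrogen, double-bonded to C7, which also bears the amino group. C7 is joined to the methylene C1, C1 to C2 with its methyl group, and C2 to C5, the carbon carrying the hydroxyl group and H5. H5 closes the circuit by moving to N4.

B: So what is made and what is lost?

A: N4-H5 forms and C5-H5 breaks. C2-C1 breaks, and the chain splits into two molecules. C5-C2 rises to a double bond, C7-C1 rises to a double bond, and C7-N4 drops to a single bond.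

B: And the fragments?

A: The side with N4, C7 and C1 leaves as `C=C(N)N`. The side with C2 and C5 leaves as `C/C=C\O`.

B: Two bonds cut, one made, three shifted in order. How high is the barrier, and what does the splitting cost between the two ends of the path?

A: A convention before any energy: the level is B3LYP-D3(BJ)/def2-SVP in the gas phase and the energies are given in electronic energy, unless something else is named; a barrier is counted from the minimum at the reactant end of the path. For the climb the calculation gives a barrier of 63.1 kcal/mol in electronic energy above the minimum at the reactant end of the path at B3LYP-D3(BJ)/def2-SVP in the gas phase. For the ends of the path it gives a reaction energy of 28.8 kcal/mol in electronic energy between the minima at the two ends of the path at B3LYP-D3(BJ)/def2-SVP in the gas phase.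

B: That is the level of the geometries. How much do these numbers move when other levels are applied as single points to the same saddle point and minima? Take the nearest name to begin with.

A: There the calculation gives a barrier of 63.4 kcal/mol in electronic energy above the minimum at the reactant end of the path at B3LYP/def2-SVP//B3LYP-D3(BJ)/def2-SVP in the gas phase. Set against the geometry's own level, going from B3LYP-D3(BJ)/def2-SVP to B3LYP/def2-SVP//B3LYP-D3(BJ)/def2-SVP, in electronic energy in the gas phase, moves the barrier, counted from the minimum at the reactant end of the path, by 0.2 kcal/mol, which counts as about the same. The splitting comes out as a reaction energy of 26.7 kcal/mol in electronic energy between the minima at the two ends of the path at B3LYP/def2-SVP//B3LYP-D3(BJ)/def2-SVP in the gas phase.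

B: Next, the two levels with the other basis set. What do they return?

A: The calculation gives a barrier of 66.6 kcal/mol in electronic energy above the minimum at the reactant end of the path at M06-2X/def2-TZVP//B3LYP-D3(BJ)/def2-SVP in the gas phase. In the comparison, going from B3LYP-D3(BJ)/def2-SVP to M06-2X/def2-TZVP//B3LYP-D3(BJ)/def2-SVP, in electronic energy in the gas phase, raises the barrier, counted from the minimum at the reactant end of the path, by 3.5 kcal/mol. Its value for the splitting is a reaction energy of 27.3 kcal/mol in electronic energy between the minima at the two ends of the path at M06-2X/def2-TZVP//B3LYP-D3(BJ)/def2-SVP in the gas phase.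

B: And the remaining one?

A: For the climb the calculation gives a barrier of 67.9 kcal/mol in electronic energy above the minimum at the reactant end of the path at ωB97M-V/def2-TZVP//B3LYP-D3(BJ)/def2-SVP in the gas phase, and for the splitting a reaction energy of 28.3 kcal/mol in electronic energy between the minima at the two ends of the path at ωB97M-V/def2-TZVP//B3LYP-D3(BJ)/def2-SVP in the gas phase.

B: Its shift against the starting level?

A: By the calculation, going from B3LYP-D3(BJ)/def2-SVP to ωB97M-V/def2-TZVP//B3LYP-D3(BJ)/def2-SVP, in electronic energy in the gas phase, raises the barrier, counted from the minimum at the reactant end of the path, by 4.7 kcal/mol.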